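Look at the reactant, `N[C:4](N)=[N:9][N+:1]#[C:6][O-]`, and read off what sits where. C4 carries two amino groups and is drawn with a double bond to N9. N9 is joined by a single bond to N1, which bears the formal positive charge and is drawn with a triple bond to C6. C6 in turn holds the oxygen with the formal negative charge. So you have a chain C4, N9, N1, C6 with its two ends unbonded.

Now the product, `N[C:4]1(N)[C:6](=O)[N:1]=[N:9]1`. What has happened? C4-C6 is the new bond, and it joins the ends of that chain, so a ring closes. N1-C6 drops to a single bond, C4-N9 drops to a single bond, and N9-N1 rises to a double bond. The oxygen on C6 is now drawn as a carbonyl oxygen, the formal charges are gone, and C4 keeps both amino groups. At the saddle point the reacting atoms form a ring of four atoms.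

The saddle point and the minima on both sides of it were optimised at B3LYP-D3(BJ)/def2-SVP; every other level is a single point on those structures. Before you take in any energy, fix the convention: barriers are counted from the minimum at the reactant end of the path; unless something else is named they are given in electronic energy, in the gas phase, at B3LYP-D3(BJ)/def2-SVP.

Here are the open questions. How high is the barrier to this closure? And by how much does the number differ when another level evaluates the same structures?

Take the shifts before the barriers. Begin with the level whose name differs from the geometry's own by the dispersion term alone: in electronic energy in the gas phase, the change from B3LYP-D3(BJ)/def2-SVP to B3LYP/def2-SVP//B3LYP-D3(BJ)/def2-SVP moves the barrier, counted from the minimum at the reactant end of the path, by 0.9 kcal/mol, which counts as about the same. What about the next level? There, in electronic energy in the gas phase, the change from B3LYP-D3(BJ)/def2-SVP to M06-2X/def2-TZVP//B3LYP-D3(BJ)/def2-SVP raises the barrier, counted from the minimum at the reactant end of the path, by 1.3 kcal/mol. And for the third, in electronic energy in the gas phase, the change from B3LYP-D3(BJ)/def2-SVP to ωB97M-V/def2-TZVP//B3LYP-D3(BJ)/def2-SVP lowers the barrier, counted from the minimum at the reactant end of the path, by 3.1 kcal/mol.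

Now the barriers themselves, in that order of levels: keeping the structures of the saddle point and of the minima on both sides as B3LYP-D3(BJ)/def2-SVP gave them, the barrier in electronic energy above the minimum at the reactant end of the path in the gas phase is 68.8 kcal/mol at B3LYP-D3(BJ)/def2-SVP, 69.7 kcal/mol at B3LYP/def2-SVP, 70.2 kcal/mol at M06-2X/def2-TZVP and 65.7 kcal/mol at ωB97M-V/def2-TZVP.

What does the step cost or return between its two ends? The geometry's own level yields a 44.1 kcal/mol reaction energy in electronic energy between the minima at the two ends of the path at B3LYP-D3(BJ)/def2-SVP in the gas phase. With the dispersion term left off you get a 45.2 kcal/mol reaction energy in electronic energy between the minima at the two ends of the path at B3LYP/def2-SVP//B3LYP-D3(BJ)/def2-SVP in the gas phase. The next single points come out as a 39.1 kcal/mol reaction energy in electronic energy between the minima at the two ends of the path at M06-2X/def2-TZVP//B3LYP-D3(BJ)/def2-SVP in the gas phase. The remaining level has a 34.2 kcal/mol reaction energy in electronic energy between the minima at the two ends of the path at ωB97M-V/def2-TZVP//B3LYP-D3(BJ)/def2-SVP in the gas phase.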